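Start with the groups around the reacting atoms, as they stand in the reaction as drawn: `O=c1o[cH:9][cH:6][cH:5][cH:4]1.CC(=O)/[CH:8]=[CH:3]/Cl>>CC(=O)[C@@H:8]1[C@H:4]2C(=O)O[C@H:9]([CH:6]=[CH:5]2)[C@H:3]1Cl`. The pyrone is a six-membered ring that holds one oxygen atom and a carbonyl group. In it, C9 is bonded to the ring oxygen, and C4 is bonded to the carbonyl carbon, so each end of the carbon chain C4, C5, C6, C9 has the ring ester group as a neighbour. C5 and C6 carry one hydrogen each. In the other molecule, C8 bears an acetyl group and C3 bears a chlorine atom.

As drawn, from left to right, this step is a Diels-Alder reaction of a 2-pyrone with an alkene. Two bonds form, C4-C8 and C9-C3. C5-C6 rises to a double bond, while C4-C5, C6-C9 and C8-C3 each drop to a single bond. In the product, three bridges join C4 and C9: the carbonyl carbon with the ring oxygen, C5 with C6, and C8 with C3. The acetyl group stays on C8 and the chlorine on C3. At the saddle point the shape is s-cis: the non-reacting carbonyl group on C8 has its oxygen on the same side of its bond to C8 as the double bond C8-C3.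

The saddle point and the minima on both sides were optimised at B3LYP-D3(BJ)/def2-SVP, and each further level here is a single point on those structures. What does going to another level do to the barrier of this one step? How high is the barrier at each level? And what is the reaction energy at each? The level is B3LYP-D3(BJ)/def2-SVP in the gas phase, the energies are given in electronic energy and a barrier is counted from the separated molecules, unless something else is named.

The change of basis set alone comes first: from B3LYP-D3(BJ)/def2-SVP to B3LYP-D3(BJ)/def2-TZVP//B3LYP-D3(BJ)/def2-SVP the barrier, counted from the separated molecules, rises by 4.3 kcal/mol; both barriers are in electronic energy in the gas phase. Next comes the change of functional alone, with the basis set kept: from B3LYP-D3(BJ)/def2-SVP to PBE0-D3(BJ)/def2-SVP//B3LYP-D3(BJ)/def2-SVP the barrier, counted from the separated molecules, falls by 2.9 kcal/mol; both barriers are in electronic energy in the gas phase. The remaining level differs in both functional and basis set: from B3LYP-D3(BJ)/def2-SVP to PBE0-D3(BJ)/def2-TZVP//B3LYP-D3(BJ)/def2-SVP the barrier, counted from the separated molecules, moves by 0.6 kcal/mol: the two values count as about the same; both barriers are in electronic energy in the gas phase.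

Now the barriers themselves, in the same order of levels. Keeping the structures of the saddle point and of the minima on both sides as B3LYP-D3(BJ)/def2-SVP gave them, the barrier in electronic energy above the separated molecules in the gas phase is 15.0 kcal/mol at B3LYP-D3(BJ)/def2-SVP, 19.3 kcal/mol at B3LYP-D3(BJ)/def2-TZVP, 12.1 kcal/mol at PBE0-D3(BJ)/def2-SVP and 15.6 kcal/mol at PBE0-D3(BJ)/def2-TZVP.

The reaction energies come in that order too. The step as drawn has a reaction energy that comes to -23.9 kcal/mol between the separate, relaxed molecules of the two sides, in electronic energy at B3LYP-D3(BJ)/def2-SVP in the gas phase. With the change of basis set alone, the step has a reaction energy that comes to -17.2 kcal/mol between the separate, relaxed molecules of the two sides, in electronic energy at B3LYP-D3(BJ)/def2-TZVP//B3LYP-D3(BJ)/def2-SVP in the gas phase. With the change of functional alone, it has a reaction energy that comes to -33.9 kcal/mol between the separate, relaxed molecules of the two sides, in electronic energy at PBE0-D3(BJ)/def2-SVP//B3LYP-D3(BJ)/def2-SVP in the gas phase. With both changed, the calculation gives a reaction energy that comes to -28.3 kcal/mol between the separate, relaxed molecules of the two sides, in electronic energy at PBE0-D3(BJ)/def2-TZVP//B3LYP-D3(BJ)/def2-SVP in the gas phase.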